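`CCC(=O)c1ccc([C:8]#[N+:4][S-:1])cc1.Br[C:2]#[CH:3]`

A benzene ring sits on C8 of `CCC(=O)c1ccc([C:8]#[N+:4][S-:1])cc1`, and the position para to C8 on that ring carries a propanoyl group, a ketone carbonyl with an ethyl chain. C8 has no other substituent: its remaining neighbour is N4, and N4 is joined in turn to S1, the end of the chain. As drawn, N4 bears a positive formal charge and S1 a negative one, and S1 carries no further group. The second reactant, bromoacetylene, `[CH:3]#[C:2]Br`, consists of two carbon atoms: C2 bears a bromine atom and C3 bears a hydrogen atom. With labels on the reacting atoms, the reaction is `CCC(=O)c1ccc([C:8]#[N+:4][S-:1])cc1.Br[C:2]#[CH:3]>>CCC(=O)c1ccc(-[c:8]2[n:4][s:1][c:2](Br)[cH:3]2)cc1`.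

In this step C8-C3 forms, joining the carbon that bears the benzene ring to the carbon that bears the hydrogen, and S1-C2 forms, joining the sulfur to the carbon that bears the bromine. The triple bonds C8-N4 and C3-C2 of the reactants are both ring bonds in the product. That product is `CCC(=O)c1ccc(-[c:8]2[cH:3][c:2](Br)[s:1][n:4]2)cc1`, an isothiazole. Its new ring has five atoms: one sulfur, one nitrogen and three carbons. Around the ring, the labelled atoms run C8, N4, S1, C2, C3 and back to C8. The benzene ring stays on C8, which now stands next to N4 and C3. The propanoyl group stays para to C8 on the benzene ring, its carbonyl unchanged as drawn. The bromine stays on C2, which now stands next to S1, and the hydrogen stays on C3, between C2 and C8. The formal charges on N4 and S1 are gone in the drawn product.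

41 reactions that we have computed ourselves make up a card of this reaction's class: each, as drawn, a 1,3-dipolar cycloaddition of a nitrile sulfide to an alkyne, each with a path that joins its two ends; all of them are computed here along the path that bonds the substituted carbon of the alkyne to the sulfur end of the dipole, and pair a nitrile sulfide with a terminal alkyne; the same holds of this reaction, which is not one of them. At ωB97M-V/def2-TZVP//B3LYP-D3(BJ)/def2-SVP in the gas phase, all energies are electronic; a barrier counts from the separated molecules. On the card the middle eight tenths of the barriers run from 5.6 kcal/mol to 11.5 kcal/mol, around a median of 8.4 kcal/mol: that median is the estimate for this reaction. As an estimate for a member left out, the median of the others has a mean absolute error of 1.9 kcal/mol; for 44% of the members it lies within two kcal/mol. This reaction's barrier from the calculation itself is 11.9 kcal/mol. Against the card's middle eight tenths this barrier lies over the span's upper end. The estimate missed by 3.5 kcal/mol, too low; that is larger than the card's mean error of 1.9 kcal/mol. At the saddle point, for C8-C3 the card's middle eight tenths run from 2.16 Å to 2.36 Å; the median of all, 2.24 Å, is the estimate; the calculated length, 2.32 Å, lies 0.08 Å from it; for S1-C2 the card's middle eight tenths run from 2.71 Å to 3.32 Å; the median of all, 2.85 Å, is the estimate; the calculated length, 2.77 Å, lies 0.08 Å from it. Of the two forming bonds, estimate and calculation have the same one as the longer: S1-C2. As judged by how far its bonds have changed, the saddle point is early.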